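Begin at the reactant end of the path, where each bond is still as drawn in `[N-:9]=[N+:1]=[O:7].c1ccc(C[C:2]#[CH:5])nc1>>c1ccc(C[c:2]2[o:7][n:1][n:9][cH:5]2)nc1`. Look at the left side. In `[N-:9]=[N+:1]=[O:7]` three atoms stand in a chain, with N9 at one end, N1 in the middle and O7 at the other end. The other molecule, `[CH:5]#[C:2]Cc1ccccn1`, has a six-membered ring with one nitrogen in it. The carbon next to that ring nitrogen carries a methylene group, and the methylene group carries the alkyne, with C2 as the inner alkyne carbon and C5 as the terminal one, which bears a hydrogen.

The step drawn here, read from left to right, is a 1,3-dipolar cycloaddition of nitrous oxide to an alkyne.

O7-C2 and N9-C5 are the two new bonds, and with them a ring of five atoms closes, running O7, N1, N9, C5, C2 and back to O7. That ring is the one in `c1ccc(C[c:2]2[cH:5][n:9][n:1][o:7]2)nc1`, where C2 carries the methylene group and C5 keeps its hydrogen. On the left, O7-N1 and N1-N9 are drawn as double bonds and C2-C5 as a triple bond. On the right, each of these stands in the new ring. The six-membered ring and the methylene group are drawn alike on both sides.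

Two things are open for now: where on the path the transition state lies, and how high it stands. For the numbers that come, energies are given in electronic energy at B3LYP-D3(BJ)/def2-SVP in the gas phase and a barrier is counted from the complex of the two partners, unless something else is named. Also, the bond orders are of Wiberg's kind, in the IAO basis.

Where on the path does the transition state lie? The transition state comes at 32% of the stretch of the path in which the bonds change. To see where the atoms stand at that spot, take O7-C2 and N9-C5: the point at 32% of the stretch of the path in which the bonds change has an electronic energy at B3LYP-D3(BJ)/def2-SVP in the gas phase of 27.0 kcal/mol above the complex of the two partners, with 2.16 Å for O7-C2 (bond order 0.27), 2.01 Å for N9-C5 (0.40).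

How high is that pass? The calculation gives a barrier that comes to 27.0 kcal/mol above the complex of the two partners, in electronic energy at B3LYP-D3(BJ)/def2-SVP in the gas phase. Beside it stands a barrier that comes to 31.4 kcal/mol above the complex of the two partners, in electronic energy at ωB97M-V/def2-TZVP//B3LYP-D3(BJ)/def2-SVP in the gas phase.

How far has the pair of forming bonds come at the transition state? At the transition state the two forming bonds stand, on average, at 27% of their change in bond order; under 40% counts as early and over 60% as late, so it is early; the per cent of the stretch measures something else, the place on the way. The path runs in one stage.

Then take O7-C2 and N9-C5 again: the point at 98% of the stretch of the path in which the bonds change has an electronic energy at B3LYP-D3(BJ)/def2-SVP in the gas phase of 31.3 kcal/mol below the complex of the two partners, with 1.42 Å for O7-C2 (bond order 1.08), 1.40 Å for N9-C5 (1.22). At 98% of that stretch the path is not yet at its end: the energy there lies 11.1 kcal/mol above the minimum at the product end of the path. The step comes out with a reaction energy that comes to -42.4 kcal/mol between the minima at the two ends of the path, in electronic energy at B3LYP-D3(BJ)/def2-SVP in the gas phase.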